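The azide `N#CC[N:8]=[N+:3]=[N-:1]` carries a cyanomethyl group on N8, and N1 is its terminal nitrogen. The alkyne `[CH:9]#[C:6]C(C)=O` carries an acetyl group on C6, and C9 bears a hydrogen. The step as drawn is `N#CC[N:8]=[N+:3]=[N-:1].CC(=O)[C:6]#[CH:9]>>CC(=O)[c:6]1[n:1][n:3][n:8](CC#N)[cH:9]1`. As drawn, from left to right, this step is a 1,3-dipolar cycloaddition of an azide to an alkyne. Two bonds form, N1-C6 and N8-C9, and the product `CC(=O)[c:6]1[cH:9][n:8](CC#N)[n:3][n:1]1` holds a five-membered ring with the acetyl group on C6 and the cyanomethyl group on N8.

The forecaster reasoned that the barrier would come from the cost of bending the linear azide and the linear alkyne as the two fragments approach. The forecaster argued that an electron-poor alkyne would lower the barrier relative to an unactivated alkyne. It expected the barrier here to lie somewhat below that of a plain terminal alkyne. The forecaster reasoned that converting two pi bonds into two new single bonds would make the step strongly exothermic. It also expected stabilisation of the new ring to contribute, and it thought that conjugation of the acetyl group with the ring would add a little more.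

The height of the barrier is the first question for the calculation. What follows is electronic energy at ωB97M-V/def2-TZVP on geometries from B3LYP-D3(BJ)/def2-SVP in the gas phase wherever nothing else is named, with each barrier counted from the separated molecules. The saddle point of the step carries a barrier of 16.2 kcal/mol in electronic energy above the separated molecules at ωB97M-V/def2-TZVP//B3LYP-D3(BJ)/def2-SVP in the gas phase. The blind forecast of 17.0 kcal/mol for the barrier in electronic energy above the separated molecules at ωB97M-V/def2-TZVP//B3LYP-D3(BJ)/def2-SVP in the gas phase lies 0.8 kcal/mol over the calculated value and counts as a hit.

Where does the count begin? The same saddle point carries a barrier of 20.3 kcal/mol in electronic energy above the complex of the two partners at ωB97M-V/def2-TZVP//B3LYP-D3(BJ)/def2-SVP in the gas phase. Counted from the complex of the two partners the barrier in electronic energy at B3LYP-D3(BJ)/def2-SVP in the gas phase is 5.6 kcal/mol higher than counted from the separated molecules. Keep basis-set superposition in mind: with a double-zeta basis, partners that sit close use each other's basis functions, so the complex and the saddle point both come out a few kcal/mol too low relative to the separated molecules.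

How far does the number depend on the calculation itself? The barrier in electronic energy above the separated molecules in the gas phase, always with the saddle point and the minima on both sides as optimised at B3LYP-D3(BJ)/def2-SVP, comes to 10.8 kcal/mol at B3LYP-D3(BJ)/def2-SVP, 15.4 kcal/mol at B3LYP/6-31G(d), 14.2 kcal/mol at B3LYP-D3(BJ)/def2-TZVP, 18.3 kcal/mol at ωB97X-D/def2-TZVP and 16.2 kcal/mol at ωB97M-V/def2-TZVP. Three shifts belong beside these values. Set against B3LYP-D3(BJ)/def2-SVP, B3LYP-D3(BJ)/def2-TZVP//B3LYP-D3(BJ)/def2-SVP raises the barrier, counted from the separated molecules, by 3.4 kcal/mol, both in electronic energy in the gas phase. Next, set against B3LYP-D3(BJ)/def2-SVP, B3LYP/6-31G(d)//B3LYP-D3(BJ)/def2-SVP raises the barrier, counted from the separated molecules, by 4.6 kcal/mol, both in electronic energy in the gas phase. The third comparison is this: set against B3LYP-D3(BJ)/def2-SVP, ωB97X-D/def2-TZVP//B3LYP-D3(BJ)/def2-SVP raises the barrier, counted from the separated molecules, by 7.5 kcal/mol, both in electronic energy in the gas phase.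

One last question on the barrier remains. Going from the gas phase to a conductor-like polarizable continuum model of acetonitrile at B3LYP-D3(BJ)/def2-SVP, in electronic energy, moves the barrier, counted from the separated molecules, by 0.6 kcal/mol, which counts as about the same. Likewise, going from the gas phase to the SMD (solvation model based on density) continuum model of acetonitrile at B3LYP-D3(BJ)/def2-SVP, in electronic energy, moves the barrier, counted from the separated molecules, by 0.5 kcal/mol, which counts as about the same. Going from the gas phase to a conductor-like polarizable continuum model of toluene at B3LYP-D3(BJ)/def2-SVP, in electronic energy, moves the barrier, counted from the separated molecules, by 0.5 kcal/mol, which counts as about the same. Likewise, going from the gas phase to the SMD (solvation model based on density) continuum model of toluene at B3LYP-D3(BJ)/def2-SVP, in electronic energy, moves the barrier, counted from the separated molecules, by 0.8 kcal/mol, which counts as about the same.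

What remains is where the step leads. The path has a reaction energy in electronic energy between the minima at the two ends of the path at B3LYP-D3(BJ)/def2-SVP in the gas phase that comes to -74.1 kcal/mol. The step shows a reaction energy in electronic energy between the minima at the two ends of the path at ωB97M-V/def2-TZVP//B3LYP-D3(BJ)/def2-SVP in the gas phase that comes to -74.9 kcal/mol. The two sides have a reaction energy in electronic energy between the separate, relaxed molecules of the two sides at ωB97M-V/def2-TZVP//B3LYP-D3(BJ)/def2-SVP in the gas phase that comes to -79.0 kcal/mol. The blind forecast of -58.0 kcal/mol for the reaction energy in electronic energy between the separate, relaxed molecules of the two sides at ωB97M-V/def2-TZVP//B3LYP-D3(BJ)/def2-SVP in the gas phase lies 21.0 kcal/mol over the calculated value.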